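`Fc1cccc([C:9]([CH:4]=[CH2:3])=[N+:5]=[N-:6])c1`

Bonds to track, read off the labels: C3-N6, C4-C9, C3-C4 and N5-N6, all in `Fc1cccc([C:9]([CH:4]=[CH2:3])=[N+:5]=[N-:6])c1>>Fc1cccc([C:9]2=[CH:4][CH2:3][N:6]=[N:5]2)c1`. The step drawn here, read from left to right, is a 1,5-electrocyclisation of a vinyldiazo compound to a 3H-pyrazole.

Notes on the left side. The reactant `[CH2:3]=[CH:4][C:9](=[N+:5]=[N-:6])c1cccc(F)c1` is a diazo compound, and its diazo carbon, C9, carries two substituents: a vinyl group and a meta-fluorophenyl ring. The vinyl group is C4, which bears one hydrogen, double-bonded to the terminal methylene carbon C3. The diazo unit runs from C9 through N5 to N6, with the formal plus charge on N5 and the formal minus charge on N6. Read as an open chain of five heavy atoms, the order is C3, C4, C9, N5, N6, with C3 and N6 as its two ends and no bond between them.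

Now the changes. C3-N6 forms and joins those two ends, so a ring closes. It is the one new bond, and no bond breaks outright: nothing leaves, and no hydrogen moves. C3-C4 drops to a single bond. C4-C9 rises to a double bond. The link from the diazo carbon to the inner nitrogen is drawn double on the left and single on the right. N5-N6 is drawn as a double bond on both sides, so the drawing shows no change there. The fluorine stays on its aryl ring, and the aryl ring stays on C9.

The product `Fc1cccc([C:9]2=[CH:4][CH2:3][N:6]=[N:5]2)c1` holds a five-membered ring of C3, C4, C9, N5 and N6 and carries no formal charges. C3 is now the ring's saturated methylene carbon, bound to N6, and C9 bears the aryl ring and N5.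

On geometries from B3LYP-D3(BJ)/def2-SVP throughout: electronic energies in the gas phase, with barriers from the reactant at its lowest located minimum. This step's barrier is 24.2 kcal/mol at B3LYP/def2-SVP and 23.9 kcal/mol at B3LYP-D3(BJ)/def2-SVP: it moves by -0.3 kcal/mol. Its class, 54 steps computed alike, has a median of -0.3 kcal/mol for that change, with eight of ten from -0.7 kcal/mol to -0.1 kcal/mol: this step lies inside that span. Between B3LYP/def2-SVP and B3LYP-D3(BJ)/def2-SVP the class's median move is small, -0.3 kcal/mol: on a next step of this class computed alike it is the allowance that counts: 0.4 kcal/mol around the barrier at B3LYP/def2-SVP with the median added, as in eight of ten or more of these steps. Held against this step: the sum, 23.9 kcal/mol, lies 0.0 kcal/mol from the barrier at B3LYP-D3(BJ)/def2-SVP, 23.9 kcal/mol: inside the allowance.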